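The bonds to be made and broken in `C/[N:5]=[CH:2]\[C:8](O)=[C:4](C)C>>C[N:5]1[C:4](C)(C)[C:8](O)=[CH:2]1` are four: C4-N5, C8-C4, C8-C2 and C2-N5. A class means here the same pattern of bonds that form, break or change their order, between the same elements; its members are steps of two public data sets, computed anew.

The reactant is an open chain in which N5, C2, C8 and C4 stand in a row, with one double bond between N5 and C2 and a second between C8 and C4, the two joined through the single bond C8-C2. The molecule contains no ring and carries no formal charge. N5 bears one methyl group. C2 bears one hydrogen. C8 bears a hydroxyl group. C4, at the other end of the chain, bears two methyl groups.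

The one bond that is new between atoms unconnected in the reactant is C4-N5, which forms between the two ends of the chain. C8-C4 drops to a single bond. C2-N5 drops to a single bond. C8-C2 rises to a double bond. No bond breaks outright and no hydrogen moves, and reactant and product are isomers. C2 and C8 keep their neighbours on both sides of the arrow; what differs is the partner of each double bond.

New in the product is a four-membered ring, in which N5 carries three single bonds, C4 is a saturated carbon holding its two methyl groups, and the hydroxyl group stands on the ring's double bond. At the saddle point the reacting atoms form a ring of four atoms.

Barriers from the minimum at the reactant end of the path, in electronic energy, in the gas phase, on geometries optimised at B3LYP-D3(BJ)/def2-SVP. At B3LYP/def2-SVP this step's barrier is 57.9 kcal/mol, at B3LYP-D3(BJ)/def2-SVP 57.0 kcal/mol: a move by -0.9 kcal/mol. That move has a median of -0.1 kcal/mol in its class (261 steps computed alike) and runs from -0.7 kcal/mol to +0.4 kcal/mol in eight of ten: this step lies under the lower end of that span. The class's median move, -0.1 kcal/mol, is small: what counts on a next step of this class computed alike is the allowance: the barrier at B3LYP/def2-SVP with the median added came within 0.6 kcal/mol of the barrier at B3LYP-D3(BJ)/def2-SVP in eight of ten or more of these steps. For this step the sum is 57.8 kcal/mol and the barrier at B3LYP-D3(BJ)/def2-SVP 57.0 kcal/mol: 0.8 kcal/mol apart, outside the allowance; taken as it is, the barrier at B3LYP/def2-SVP misses that at B3LYP-D3(BJ)/def2-SVP by 0.9 kcal/mol; this step is itself among the 261 steps counted.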